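In `c1ccc([N+:2](=[CH2:9])[O-:4])cc1` a phenyl group sits on N2, and N2 bears the formal positive charge. N2 carries two further atoms: C9, a methylene carbon joined to it by a double bond, and O4, joined by a single bond and bearing the formal negative charge. The chain C9, N2, O4 therefore has a carbon at one end and an oxygen at the other, with the phenyl-bearing nitrogen between them. In `CO[C:8]#[CH:1]` a methoxy group sits on C8, one carbon of the C8-C1 triple bond, and C1 bears a single hydrogen. The two ends of that triple bond thus differ as drawn: one carries the methoxy group, the other carries hydrogen. The step as drawn is `c1ccc([N+:2](=[CH2:9])[O-:4])cc1.CO[C:8]#[CH:1]>>CO[C:8]1=[CH:1][O:4][N:2](c2ccccc2)[CH2:9]1`. Reading the product `CO[C:8]1=[CH:1][O:4][N:2](c2ccccc2)[CH2:9]1` atom by atom gives the connections. C9 is now bonded to C8, the carbon with the methoxy group, and O4 is bonded to C1, the carbon with the hydrogen. Going round from O4, the ring runs through N2, C9, C8 and C1 and closes back on O4, so the product holds a five-membered ring. The methoxy group stays on C8 and the phenyl group stays on N2. The product is drawn without formal charges. C9 is now a ring methylene between N2 and C8, and the one double bond in the ring joins C8 and C1. At the transition state of this step, the reacting atoms form a ring of five atoms. The open question is how high the barrier to this transition state lies. No structure was relaxed in a solvent: each number there rests on single points at the gas-phase geometries and is set against the gas phase; energies are electronic, at B3LYP-D3(BJ)/def2-SVP, the barrier counted from the complex of the two partners; 0.5 kcal/mol or less counts as about the same. For this step the calculation finds a barrier of 12.4 kcal/mol in the gas phase. With the conductor-like model, acetonitrile raises the barrier by 2.0 kcal/mol; toluene raises it by 1.1 kcal/mol. With SMD, acetonitrile raises the barrier by 1.3 kcal/mol; toluene raises it by 0.5 kcal/mol: the second counts as about the same as in the gas phase. Between the conductor-like model and SMD the barrier differs most for acetonitrile: by 0.7 kcal/mol, SMD's being the lower. By charge is meant the IAO charge. The labelled atoms are C9, N2 and O4 of the phenyl-bearing reactant and C8 and C1 of the methoxy-bearing reactant; at them C9-C8 forms, O4-C1 forms, C9-N2 drops to a single bond and C8-C1 drops to a double bond. The labelled atoms bear 0.23 e less charge, whatever its sign, at the transition state than at the reactant end of the path. Take 100 steps computed alike whose labelled atoms bear over 0.10 e less charge, signs aside, at the transition state: acetonitrile in the conductor-like model lowers the barrier in 31 of them, leaves it about the same in 36 and raises it in 33; this step is among the 33 with the higher barrier; in SMD acetonitrile raises this step's barrier.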